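`CCC[C:6]#[N+:3][CH-:8][C:9]1=[C:5]([CH3:10])CCC1>>CCC/[CH:6]=[N:3]/[CH:8]=[C:9]1/CCC[C:5]1=[CH2:10]`

`CC[C:6]#[N+:3][CH-:8][C:9]1=[C:5]([CH3:10])CCC1>>CC/[CH:6]=[N:3]/[CH:8]=[C:9]1/CCC[C:5]1=[CH2:10]`

The two reactions shown share their class: either one, taken from left to right as drawn, is a [1,6] shift of hydrogen from a methyl group, cis to the dipole on the far carbon of the vinyl group, to the nitrile carbon of a C-vinyl nitrile ylide, giving a 2-azatriene.

One change separates the two structures: a propyl group in the propyl member, an ethyl group in the ethyl member. The rest of the drawing is common to both. On the left-hand side stands the nitrile ylide. C6 is triple-bonded to N3, which has the formal positive charge, and N3 is bonded to C8, which bears one hydrogen and the formal negative charge. C8 is attached to C9 of a five-membered carbon ring, the ring double bond runs from C9 to C5, and C5 bears the methyl carbon C10, with H10 on it. On the right-hand side stands the azatriene, with no formal charges. The new bond is H10-C6, and H10-C10 is lost. C10-C5 rises to a double bond, which makes C10 a methylene end on the ring. C9-C8 rises to a double bond. C5-C9 drops to a single bond. The triple bond from the nitrile carbon to nitrogen is a double bond on the right-hand side. On each side the changed group sits directly on C6, an atom whose bonds change, the carbon that carries the former H10 on the right-hand side.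

Neither kind of energy has structures of its own: structures and harmonic frequencies are those of B3LYP-D3(BJ)/def2-SVP; the four reaction energies are computed at B3LYP-D3(BJ)/def2-SVP for the gas phase; two reaction energies within 1.0 kcal/mol of each other are too close to call; otherwise the more negative one is named as the lower; right-hand side less left-hand side, taken between the reactant and the product, each at its lowest located minimum: that is either member's reaction energy; free energy is meant at 298.15 K, with each molecule as an ideal gas at 1 atm.

The propyl member has a reaction energy of -20.0 kcal/mol in electronic energy, the ethyl member one of -21.1 kcal/mol; the two differ by 1.1 kcal/mol, with the ethyl member the lower.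

The propyl member's reaction energy in free energy amounts to -18.2 kcal/mol, the ethyl member's to -19.0 kcal/mol; with a difference of 0.8 kcal/mol no lower member is named.

Subtracting the propyl member's reaction energy from the ethyl member's gives the energy of a formal exchange: the ethyl member's reaction forwards, the propyl member's backwards.

Between electronic energy and free energy the shifts in reaction energy are +1.8 kcal/mol for the propyl member, +2.1 kcal/mol for the ethyl member; the difference reads -1.1 kcal/mol in electronic energy and -0.8 kcal/mol in free energy and so changes by 0.3 kcal/mol.

In this class, where 123 pairs of 113 reactions are counted, a pair's difference changes by a median of 0.5 kcal/mol, against 2.1 kcal/mol for a reaction energy alone, both as sizes; in eight pairs out of ten the change is 1.0 kcal/mol or less; ranking is possible in electronic energy for 88 pairs: in free energy the ranking comes out the same in 78, opposite in none, too close to call in 10; the pairs counted for the class include this pair.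

On a further pair from this class, the difference in electronic energy is kept as the estimate in free energy, with 1.0 kcal/mol either way covering eight cases out of ten; of the 88 ranked pairs the ranking survives in 78; for a single reaction energy the median shift is 2.1 kcal/mol: at least twice a difference's 0.5 kcal/mol; what is measured is the change of the kind of energy, not the error of the harmonic treatment.

This pair's own difference changes by 0.3 kcal/mol between the two settings, within the rule's 1.0 kcal/mol; in electronic energy the lower reaction energy belongs to the ethyl member; in free energy the call is too close.

How often such an estimate holds was counted on some computed cases of the class; for further cases it may hold less often.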